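The bond to be made in `C[C:6](=[CH2:3])[CH-:2][N+:5]#[C:9]c1cccc(F)c1>>C[C:6]1=[CH:2][N:5]=[C:9](c2cccc(F)c2)[CH2:3]1` is C9-C3, and none has to break outright. As drawn, from left to right, this step is a 1,5-electrocyclisation of a C-vinyl nitrile ylide. The reactant is an open chain with two formal charges: C2 is a carbon with one hydrogen and a negative charge, and N5, bonded to it, carries the positive charge. N5 is drawn with a triple bond to C9, and C9 carries a benzene ring with a fluorine meta to the point of attachment. At its other neighbour, C2 is joined to C6, which bears a methyl group and is double-bonded to C3, a methylene end. The two ends of the chain that have to meet are C3 and C9. C6-C3 drops to a single bond and C2-C6 rises to a double bond, while C9-N5, triple in the reactant, is drawn double in the product. The product is a neutral five-membered ring of C6, C2, N5, C9 and C3, closed by C9-C3, with C3 now a ring methylene between C6 and C9. Both barriers are electronic energies in the gas phase, counted from the reactant at its lowest located minimum, on geometries from B3LYP-D3(BJ)/def2-SVP. 12.8 kcal/mol at B3LYP-D3(BJ)/def2-SVP, 12.4 kcal/mol at B3LYP-D3(BJ)/def2-TZVP: this step's barrier moves by -0.4 kcal/mol between the two. In its class the 145 steps computed alike have a median move of -0.6 kcal/mol; eight of ten moves range from -1.0 kcal/mol to -0.4 kcal/mol: this step lies at the upper edge of that span. The barrier at B3LYP-D3(BJ)/def2-TZVP of a next step computed alike is estimated by its barrier at B3LYP-D3(BJ)/def2-SVP with the class's median added, give or take 0.4 kcal/mol: no fewer than eight of ten counted steps lay within the allowance. If nothing is added, this step's barrier at B3LYP-D3(BJ)/def2-SVP is 0.4 kcal/mol off the one at B3LYP-D3(BJ)/def2-TZVP; after the median is added the sum, 12.2 kcal/mol, stands 0.2 kcal/mol away, within the allowance. The 145 steps counted include this step.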